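`CCOC(=O)C(C)(C)[CH:5]=[O+:4][BH3-:1]`

I start with what is drawn. C5 is a carbonyl carbon. It carries one hydrogen and is doubly bonded to O4. Its other neighbour is a quaternary carbon with two methyl groups and the ethyl ester group. O4 bears a formal positive charge and is also bonded to B1. B1 bears a formal negative charge and three hydrogens. One of those three is H1.

Now I write the step down: `CCOC(=O)C(C)(C)[CH:5]=[O+:4][BH3-:1]>>CCOC(=O)C(C)(C)[CH2:5][O:4][BH2:1]`.

As drawn, from left to right, this step is a hydride shift from boron to carbon in the Lewis adduct of a borane and a carbonyl compound.

I list the drawn changes one at a time. H1-C5 forms. B1-H1 breaks. C5-O4 drops to a single bond. On the right side, O4 and B1 carry no formal charge. The ester group is drawn alike on both sides, and so are the two methyl groups.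

What should this step cost? The forecaster reasoned that the charge separation between O4 and B1 is relieved as the hydride moves. It reasoned that this relief should make the migration easy. And what should the step release? The forecaster reasoned that the covalent boron-oxygen bond is very strong. It expected the loss of the charge separation to help as well. It concluded that the step should be strongly exothermic.

Time for a number, and I fix my terms before I take one. What follows is electronic energy at ωB97M-V/def2-TZVP on geometries from B3LYP-D3(BJ)/def2-SVP in the gas phase, with each barrier counted from the reactant at its lowest located minimum, wherever nothing else is named.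

I take the climb in its barest form. The calculation finds a 13.9 kcal/mol barrier at ωB97M-V/def2-TZVP//B3LYP-D3(BJ)/def2-SVP in the gas phase, in electronic energy, above the reactant at its lowest located minimum. The blind forecast of 9.0 kcal/mol for the barrier in electronic energy above the reactant at its lowest located minimum at ωB97M-V/def2-TZVP//B3LYP-D3(BJ)/def2-SVP in the gas phase proved 4.9 kcal/mol too low.

That figure ignores all nuclear motion, so I bring the motion in piece by piece. With the vibrations at their zero point, I write down a 13.0 kcal/mol barrier at ωB97M-V/def2-TZVP//B3LYP-D3(BJ)/def2-SVP in the gas phase, in electronic energy with zero-point energy, above the reactant at its lowest located minimum.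

The enthalpy of activation is the heat content of the saddle point minus that of the reactant, with zero-point and thermal motion counted in. For that quantity I note a 12.7 kcal/mol barrier at ωB97M-V/def2-TZVP//B3LYP-D3(BJ)/def2-SVP in the gas phase, in enthalpy, above the reactant at its lowest located minimum.

Free energy is my next stop. Here I have a 13.2 kcal/mol barrier at ωB97M-V/def2-TZVP//B3LYP-D3(BJ)/def2-SVP in the gas phase, in free energy (harmonic, 1 atm), above the reactant at its lowest located minimum. Now I change the treatment of the low modes, and I get a 13.2 kcal/mol barrier at ωB97M-V/def2-TZVP//B3LYP-D3(BJ)/def2-SVP in the gas phase, in free energy (low modes after Grimme, 1 atm), above the reactant at its lowest located minimum. I go back to the harmonic modes and change the standard state, which leaves a 13.2 kcal/mol barrier at ωB97M-V/def2-TZVP//B3LYP-D3(BJ)/def2-SVP in the gas phase, in free energy (harmonic, 1 M), above the reactant at its lowest located minimum. With both changes made, I get a 13.2 kcal/mol barrier at ωB97M-V/def2-TZVP//B3LYP-D3(BJ)/def2-SVP in the gas phase, in free energy (low modes after Grimme, 1 M), above the reactant at its lowest located minimum.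

That settles the climb, so I turn to where the step leads. The product is `BOCC(C)(C)C(=O)OCC`. Then comes a -38.6 kcal/mol reaction energy at B3LYP-D3(BJ)/def2-SVP in the gas phase, in electronic energy, between the minima at the two ends of the path. Next comes a -39.6 kcal/mol reaction energy at ωB97M-V/def2-TZVP//B3LYP-D3(BJ)/def2-SVP in the gas phase, in electronic energy, between the minima at the two ends of the path. I also record a -39.6 kcal/mol reaction energy at ωB97M-V/def2-TZVP//B3LYP-D3(BJ)/def2-SVP in the gas phase, in electronic energy, between the reactant and the product, each at its lowest located minimum. The blind forecast of -36.0 kcal/mol for the reaction energy in electronic energy between the reactant and the product, each at its lowest located minimum at ωB97M-V/def2-TZVP//B3LYP-D3(BJ)/def2-SVP in the gas phase proved 3.6 kcal/mol too high.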